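The two starting molecules are `[N-:1]=[N+:2]=[O:6]` and `CC(C)(C)O/[CH:8]=[CH:3]\C`. In the molecule with the tert-butoxy group, a double bond joins C8 and C3. C8 carries one hydrogen and the tert-butoxy group, bound through its oxygen; C3 carries one hydrogen and a methyl group. In the other molecule the chain runs N1, N2, O6, with a negative formal charge drawn on N1 and a positive one on N2. The chain has a nitrogen at one end and an oxygen at the other.

Which end of the chain goes to which carbon? Two new bonds have to form, and there are two ways to pair the atoms. One way joins O6 to C8 and N1 to C3: `[N-:1]=[N+:2]=[O:6].CC(C)(C)O/[CH:8]=[CH:3]\C>>CC(C)(C)O[C@@H:8]1[O:6][N:2]=[N:1][C@@H:3]1C`. Its product, `C[C@H:3]1[N:1]=[N:2][O:6][C@H:8]1OC(C)(C)C`, has the tert-butoxy-bearing carbon at oxygen, and the path takes that name. The other way joins O6 to C3 and N1 to C8: `[N-:1]=[N+:2]=[O:6].CC(C)(C)O/[CH:8]=[CH:3]\C>>CC(C)(C)O[C@@H:8]1[N:1]=[N:2][O:6][C@@H:3]1C`. Its product, `C[C@H:3]1[O:6][N:2]=[N:1][C@H:8]1OC(C)(C)C`, has the tert-butoxy-bearing carbon at nitrogen, and that path is named accordingly. Each product holds a ring of five atoms, with a nitrogen-nitrogen double bond drawn in it. In both products the bond between C8 and C3 and the bond between O6 and N2 are drawn single. Two things are open. How high is the barrier on each path, and what sets the two transition states apart?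

What do the two transition states share? On each path the reacting atoms form a ring of five atoms. By bond order is meant the Wiberg bond order in the IAO basis, by charge the IAO charge, at B3LYP-D3(BJ)/def2-SVP. The transition state is early in both paths.

How far apart are the atoms that are bonding? The saddle point of the pairing of O6 with C8 shows lengths of 2.26 Å for O6-C8 and 1.99 Å for N1-C3 at the transition state of the tert-butoxy-bearing carbon at oxygen path. At the transition state of the tert-butoxy-bearing carbon at oxygen path, O6-C8 is less advanced than N1-C3. The saddle point of the pairing of O6 with C3 shows lengths of 2.06 Å for O6-C3 and 2.07 Å for N1-C8 at the transition state of the tert-butoxy-bearing carbon at nitrogen path.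

How high is each barrier? What follows is electronic energy at ωB97M-V/def2-TZVP on geometries from B3LYP-D3(BJ)/def2-SVP in the gas phase, with each barrier counted from the separated molecules, wherever nothing else is named. Both pairings start from the same two molecules. In the calculation, going from the tert-butoxy-bearing carbon at nitrogen path to the tert-butoxy-bearing carbon at oxygen path lowers the barrier in electronic energy above the separated molecules at ωB97M-V/def2-TZVP//B3LYP-D3(BJ)/def2-SVP in the gas phase by 4.5 kcal/mol, from 30.2 kcal/mol to 25.7 kcal/mol. The tert-butoxy-bearing carbon at oxygen path is favoured over the tert-butoxy-bearing carbon at nitrogen path, of the paths computed. Beside these stands a second comparison of barriers: the barrier in electronic energy above the separated molecules at B3LYP-D3(BJ)/def2-SVP in the gas phase on the tert-butoxy-bearing carbon at oxygen path, 19.2 kcal/mol, is lower than that on the tert-butoxy-bearing carbon at nitrogen path, 24.3 kcal/mol.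

Where do the two paths end? Computed on the drawn products, the reaction energy in electronic energy between the separate, relaxed molecules of the two sides at ωB97M-V/def2-TZVP//B3LYP-D3(BJ)/def2-SVP in the gas phase on the tert-butoxy-bearing carbon at nitrogen path, -12.7 kcal/mol, is higher than that on the tert-butoxy-bearing carbon at oxygen path, -17.5 kcal/mol.

How is charge spread over the reacting atoms at each saddle point? The two carbons of the former double bond carry 0.12 e on C8 at the transition state of the tert-butoxy-bearing carbon at oxygen path and -0.14 e on C3. On the other path they carry 0.07 e on C8 at the transition state of the tert-butoxy-bearing carbon at nitrogen path and -0.08 e on C3. At the nitrogen end of the chain, the charge on N1 at the transition state of the tert-butoxy-bearing carbon at oxygen path, -0.18 e, is more positive than that at the transition state of the tert-butoxy-bearing carbon at nitrogen path, -0.21 e. At the oxygen end, the charge on O6 at the transition state of the tert-butoxy-bearing carbon at nitrogen path, -0.30 e, is more positive than that at the transition state of the tert-butoxy-bearing carbon at oxygen path, -0.36 e.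

Does the barrier go with the charge on O6 in this pair?

In this pair the lower barrier in electronic energy above the separated molecules at ωB97M-V/def2-TZVP//B3LYP-D3(BJ)/def2-SVP in the gas phase goes with the more negative charge on O6 at the transition state.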